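As drawn, the nitrone `c1ccc([N+:1](=[CH2:3])[O-:7])cc1` carries a phenyl group on N1, which bears the formal positive charge. The oxygen O7 on that nitrogen bears the formal negative charge, and the carbon end C3 is a methylene with two hydrogens and no other substituent. The alkyne `C[C:8]#[C:4]CC#N` has a methyl group on C8 and a cyanomethyl group on C4, and neither alkyne carbon bears a hydrogen. Three atoms of the nitrone and two of the alkyne are thus available for a ring, and the drawings leave open which alkyne carbon meets which nitrone terminus.

That choice is the fork in this case. On path 1, drawn as `c1ccc([N+:1](=[CH2:3])[O-:7])cc1.C[C:8]#[C:4]CC#N>>C[C:8]1=[C:4](CC#N)[O:7][N:1](c2ccccc2)[CH2:3]1`, C3-C8 and O7-C4 form, and the product is `CC1=C(CC#N)ON(c2ccccc2)C1`. On path 2, drawn as `c1ccc([N+:1](=[CH2:3])[O-:7])cc1.C[C:8]#[C:4]CC#N>>C[C:8]1=[C:4](CC#N)[CH2:3][N:1](c2ccccc2)[O:7]1`, C3-C4 and O7-C8 form, and the product is `C[C:8]1=[C:4](CC#N)[CH2:3][N:1](c2ccccc2)[O:7]1`. Each product holds a ring of five atoms, made up of C3, N1, O7, C4 and C8, with the phenyl group still on N1. On either path C3-N1 drops to a single bond and C4-C8 drops from a triple to a double bond. The new bonds are alike in kind on the two paths, one between carbons and one between carbon and oxygen, and the paths differ in the pairing alone.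

The forecaster reasoned that O7 would act as the nucleophilic end of the nitrone and C3 as its electrophilic end. It argued that the methyl group would push electron density toward C4. It reasoned that the cyanomethyl group would leave C8 with the larger empty orbital and C4 with the larger filled orbital. O7 should then bond to C8 and C3 should bond to C4, the pairing of path 2. The forecaster expected that path 2 would have the lower barrier.

Energies are given in electronic energy at ωB97M-V/def2-TZVP//B3LYP-D3(BJ)/def2-SVP in the gas phase and a barrier is counted from the separated molecules, unless something else is named. On the barriers, the blind forecast that path 2 would have the lower barrier does not hold: the barrier in electronic energy above the separated molecules at ωB97M-V/def2-TZVP//B3LYP-D3(BJ)/def2-SVP in the gas phase on path 1, 9.1 kcal/mol, and that on path 2, 9.6 kcal/mol, are about the same.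

What do the two saddle points look like? The geometries come next, and with them the charges; the charges are IAO charges and the bond orders are of Wiberg's kind, in the IAO basis, at B3LYP-D3(BJ)/def2-SVP. The optimised structure has C3-C8 at 2.20 Å and O7-C4 at 2.15 Å at the transition state of path 1. With the pairing reversed, the calculation locates C3-C4 at 2.18 Å and O7-C8 at 2.18 Å at the transition state of path 2. The transition state is early in both paths.

Returning to the energies of these two structures, the barrier in electronic energy above the separated molecules at ωB97M-V/def2-TZVP//B3LYP-D3(BJ)/def2-SVP in the gas phase of path 2 and that of path 1 lie 0.5 kcal/mol apart, which counts as about the same. In the calculation, path 1 and path 2 lie too close to name a winner.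

Turning to the distribution of charge, the two paths are about the same in the charge on C3 and the charge on O7, all at the transition state. The alkyne carbons carry the charges that remain to be read, and the first structure has C8 with a charge of -0.07 e at the transition state of path 1 and C4 with a charge of -0.01 e. Its counterpart has C4 with a charge of -0.12 e at the transition state of path 2 and C8 with a charge of 0.04 e.

The two rings can also be compared once closed. The product with O7 on C4 comes with a reaction energy of -54.5 kcal/mol in electronic energy between the separate, relaxed molecules of the two sides at ωB97M-V/def2-TZVP//B3LYP-D3(BJ)/def2-SVP in the gas phase on path 1. The product with O7 on C8 comes with a reaction energy of -55.5 kcal/mol in electronic energy between the separate, relaxed molecules of the two sides at ωB97M-V/def2-TZVP//B3LYP-D3(BJ)/def2-SVP in the gas phase on path 2.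

Finally, for a view of how far the barriers hang on the method, the barrier in electronic energy above the separated molecules at B3LYP-D3(BJ)/def2-SVP in the gas phase on path 1, 3.7 kcal/mol, and that on path 2, 3.8 kcal/mol, are about the same.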